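`N#C[C:10]1(C#N)[CH:6]=[CH:9][CH:3]=[CH:8][CH2:1][S:2]1(=O)=O`

Two cyano groups sit on C10 and two hydrogens on C1, and S2, with its two oxygens, is bonded to both of these carbons: `N#C[C:10]1(C#N)[CH:6]=[CH:9][CH:3]=[CH:8][CH2:1][S:2]1(=O)=O>>N#C[C:10](C#N)=[CH:6]/[CH:9]=[CH:3]\[CH:8]=[CH2:1].O=[S:2]=O`. As drawn, from left to right, this step is a cheletropic loss of sulfur dioxide from a 2,7-dihydrothiepine 1,1-dioxide to a hexa-1,3,5-triene whose middle double bond is cis along the chain. The reactant is a seven-membered ring of six carbons and one sulfur. Between C10 and C1 the ring runs through C6, C9, C3 and C8, with double bonds at C6-C9 and C3-C8. C6, C9, C3 and C8 each carry one hydrogen. Two bonds break, C10-S2 and C1-S2, and S2 leaves with its two oxygens as sulfur dioxide, one of the two products. The other product is an open chain of six carbons, with C10 at one end, bearing the cyano groups, and C1 at the other, now a terminal methylene. Along that chain, C10-C6 rises to a double bond, C9-C3 rises to a double bond and C8-C1 rises to a double bond. C6-C9 drops to a single bond, and C3-C8 drops to a single bond. No two atoms that stand apart in the reactant become bonded in the products. One set of geometries, optimised at B3LYP-D3(BJ)/def2-SVP, serves both levels; by reaction energy is meant the difference between the separate, relaxed molecules of the two sides; all energies are electronic energies in the gas phase. At B3LYP-D3(BJ)/def2-SVP this step's reaction energy is -9.3 kcal/mol; at ωB97M-V/def2-TZVP it is -1.9 kcal/mol; that is a shift of +7.4 kcal/mol. In this class, with 137 steps counted, the median shift is +7.2 kcal/mol and eight of ten fall between +5.3 kcal/mol and +8.6 kcal/mol; this step, one of those counted, lies inside that span. As to a further step of the class, the class's rule gives that step's reaction energy at ωB97M-V/def2-TZVP as the one at B3LYP-D3(BJ)/def2-SVP plus 7.2 kcal/mol, allowing 1.9 kcal/mol (how far that span reaches from its median); such a margin covers the move from one level to the other and says nothing of the error left at the second. Worked on this step, -9.3 kcal/mol plus 7.2 kcal/mol makes -2.1 kcal/mol; the value computed at ωB97M-V/def2-TZVP is -1.9 kcal/mol; the difference, 0.2 kcal/mol, is inside the margin.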